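The drawing comes first: `C[Si:1]Cl.Fc1cccc([SiH3:9])c1>>C[Si@H:1](Cl)[SiH2:9]c1cccc(F)c1`. Before any energy, what stands on the reacting atoms? Si1 carries two groups, a methyl group and a chlorine atom. Si9 carries a benzene ring and three hydrogens, H9 among them, and the ring bears a fluorine atom meta to Si9. Across the arrow, two bonds form, Si1-Si9 and Si1-H9, and one breaks, Si9-H9. Si1 ends with four different groups around it. The step drawn here, read from left to right, is an insertion of a silylene into the Si-H bond of a hydrosilane. The silylene in this step bears a chlorine atom on its silicon.

A sceptic wants three things settled from here. How high is the saddle point? Does its height depend on which kind of energy is quoted? Where does the path end?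

A barrier quoted bare leaves its terms open. For what follows, unless the sentence names something else, read every energy as electronic energy at ωB97M-V/def2-TZVP on geometries from B3LYP-D3(BJ)/def2-SVP in the gas phase and every barrier as measured from the complex of the two partners. In the calculation, the step faces a 10.0 kcal/mol barrier at ωB97M-V/def2-TZVP//B3LYP-D3(BJ)/def2-SVP in the gas phase, in electronic energy, above the complex of the two partners. That figure counts the nuclei as standing still. What happens once their zero-point motion enters? The computed value becomes a 9.7 kcal/mol barrier at ωB97M-V/def2-TZVP//B3LYP-D3(BJ)/def2-SVP in the gas phase, in electronic energy with zero-point energy, above the complex of the two partners. Next come the thermal terms of enthalpy: what do they do to the height? Here the step carries a 9.0 kcal/mol barrier at ωB97M-V/def2-TZVP//B3LYP-D3(BJ)/def2-SVP in the gas phase, in enthalpy, above the complex of the two partners. Is a shift of that kind one to count? At B3LYP-D3(BJ)/def2-SVP in the gas phase, enthalpy in place of electronic energy moves the barrier, counted from the complex of the two partners, by 1.0 kcal/mol: the two values count as about the same.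

The quantity that transition-state theory places in the exponent of a rate constant is the height of the saddle point over the state it is counted from, with all thermal contributions at a given temperature and standard state included. As the free energy of activation of this step, the calculation has a 10.2 kcal/mol barrier at ωB97M-V/def2-TZVP//B3LYP-D3(BJ)/def2-SVP in the gas phase, in free energy (harmonic, 1 atm), above the complex of the two partners. The low vibrational modes leave a choice of treatment open: what does the second treatment yield? It yields a 10.2 kcal/mol barrier at ωB97M-V/def2-TZVP//B3LYP-D3(BJ)/def2-SVP in the gas phase, in free energy (low modes after Grimme, 1 atm), above the complex of the two partners. The standard state is a choice as well, and it has to be checked for both treatments. The harmonic route stands at a 10.2 kcal/mol barrier at ωB97M-V/def2-TZVP//B3LYP-D3(BJ)/def2-SVP in the gas phase, in free energy (harmonic, 1 M), above the complex of the two partners. The other route stands at a 10.2 kcal/mol barrier at ωB97M-V/def2-TZVP//B3LYP-D3(BJ)/def2-SVP in the gas phase, in free energy (low modes after Grimme, 1 M), above the complex of the two partners.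

Where does the step lead? The step has a -35.6 kcal/mol reaction energy at B3LYP-D3(BJ)/def2-SVP in the gas phase, in electronic energy, between the minima at the two ends of the path. The step shows a -37.6 kcal/mol reaction energy at ωB97M-V/def2-TZVP//B3LYP-D3(BJ)/def2-SVP in the gas phase, in electronic energy, between the minima at the two ends of the path.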